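Read from the structures as drawn, the case is `[cH:1]1[cH:2][cH:8][n:5][n:10][cH:11]1.COB(OC)/[CH:3]=[CH:7]/C>>COB(OC)[C@H:3]1[C@H:11]2[CH:1]=[CH:2][C@H:8]([N:5]=[N:10]2)[C@@H:7]1C`. The first partner, `[cH:1]1[cH:2][cH:8][n:5][n:10][cH:11]1`, is a six-membered ring with two adjacent nitrogens. C8 is bonded to N5 and C11 to N10, so each carbon that reacts stands next to a ring nitrogen. In the alkene `C/[CH:7]=[CH:3]/B(OC)OC`, C3 carries the boron atom with its two methoxy groups, and C7 carries the methyl group. Two bonds form, C8-C7 and C11-C3. In the drawn product, C7-C3 drops to a single bond, while N5-N10 and C1-C2 each rise to a double bond.

The step drawn here, read from left to right, is a Diels-Alder reaction of an azine with an alkene.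

The forecaster pictured the ring as the electron acceptor of the pair and judged the alkene only mildly activated. It reasoned that the dominant cost would be the loss of the ring's aromatic stabilisation. It expected the transition state to distort the ring already toward the shape of the bicyclic product. The forecaster reasoned that trading two pi bonds for two sigma bonds would pay in energy, but it argued that the lost ring stabilisation and the bridged bicycle would claw much of that back. It judged the remaining nitrogen-nitrogen link a weak double bond and expected the step to release energy.

Unless something else is named, an energy here is an electronic energy at ωB97M-V/def2-TZVP on geometries from B3LYP-D3(BJ)/def2-SVP in the gas phase, and a barrier is counted from the separated molecules. The saddle point then stands at a 23.8 kcal/mol barrier in electronic energy above the separated molecules at ωB97M-V/def2-TZVP//B3LYP-D3(BJ)/def2-SVP in the gas phase. Concerning its height, the blind forecast of 30.0 kcal/mol for the barrier in electronic energy above the separated molecules at ωB97M-V/def2-TZVP//B3LYP-D3(BJ)/def2-SVP in the gas phase lies 6.2 kcal/mol over the calculated value.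

The two partners form a complex at the reactant end of the path, a starting point of its own, and the calculation places the same saddle point at a 30.5 kcal/mol barrier in electronic energy above the complex of the two partners at ωB97M-V/def2-TZVP//B3LYP-D3(BJ)/def2-SVP in the gas phase. The distance between the two zeros can also be read at the level of the geometries. Counted from the complex of the two partners the barrier in electronic energy at B3LYP-D3(BJ)/def2-SVP in the gas phase is 9.6 kcal/mol higher than counted from the separated molecules. Keep basis-set superposition in mind: with a double-zeta basis, partners that sit close use each other's basis functions, so the complex and the saddle point both come out a few kcal/mol too low relative to the separated molecules.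

The method can now be varied while the structures stay fixed. On the geometries optimised at B3LYP-D3(BJ)/def2-SVP, the saddle point's and those of the minima on both sides, the barrier in electronic energy above the separated molecules in the gas phase comes to 20.7 kcal/mol at B3LYP-D3(BJ)/def2-SVP, 20.7 kcal/mol at B3LYP-D3(BJ)/6-31G(d), 24.1 kcal/mol at M06-2X/def2-TZVP, 22.6 kcal/mol at ωB97X-D/def2-SVP and 23.8 kcal/mol at ωB97M-V/def2-TZVP. Expressed as shifts, set against B3LYP-D3(BJ)/def2-SVP, B3LYP-D3(BJ)/6-31G(d)//B3LYP-D3(BJ)/def2-SVP moves the barrier, counted from the separated molecules, by 0.0 kcal/mol, which counts as about the same, both in electronic energy in the gas phase. In the same comparison, set against B3LYP-D3(BJ)/def2-SVP, M06-2X/def2-TZVP//B3LYP-D3(BJ)/def2-SVP raises the barrier, counted from the separated molecules, by 3.4 kcal/mol, both in electronic energy in the gas phase. Likewise, set against B3LYP-D3(BJ)/def2-SVP, ωB97X-D/def2-SVP//B3LYP-D3(BJ)/def2-SVP raises the barrier, counted from the separated molecules, by 1.9 kcal/mol, both in electronic energy in the gas phase.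

Continuum models of the surrounding medium come last. Going from the gas phase to a conductor-like polarizable continuum model of acetonitrile at B3LYP-D3(BJ)/def2-SVP, in electronic energy, raises the barrier, counted from the separated molecules, by 1.9 kcal/mol, and going from the gas phase to the SMD (solvation model based on density) continuum model of acetonitrile at B3LYP-D3(BJ)/def2-SVP, in electronic energy, raises the barrier, counted from the separated molecules, by 2.0 kcal/mol. Going from the gas phase to a conductor-like polarizable continuum model of toluene at B3LYP-D3(BJ)/def2-SVP, in electronic energy, moves the barrier, counted from the separated molecules, by 1.0 kcal/mol, which counts as about the same, while going from the gas phase to the SMD (solvation model based on density) continuum model of toluene at B3LYP-D3(BJ)/def2-SVP, in electronic energy, raises the barrier, counted from the separated molecules, by 1.6 kcal/mol.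

The step leads to the bridged adduct. The path has a reaction energy in electronic energy between the minima at the two ends of the path at ωB97M-V/def2-TZVP//B3LYP-D3(BJ)/def2-SVP in the gas phase that comes to -2.5 kcal/mol. The path also shows a reaction energy in electronic energy between the minima at the two ends of the path at B3LYP-D3(BJ)/def2-SVP in the gas phase that comes to 4.5 kcal/mol. The calculation reports a reaction energy in electronic energy between the separate, relaxed molecules of the two sides at ωB97M-V/def2-TZVP//B3LYP-D3(BJ)/def2-SVP in the gas phase that comes to -9.3 kcal/mol. The blind forecast of -10.0 kcal/mol for the reaction energy in electronic energy between the separate, relaxed molecules of the two sides at ωB97M-V/def2-TZVP//B3LYP-D3(BJ)/def2-SVP in the gas phase lies 0.7 kcal/mol under the calculated value and counts as a hit.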